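Here is the step as we draw it on the board: `CCC(=O)[C@@H:4]([CH:8]=[CH2:7])[O:6][C:1](N(C)C)=[CH2:2]>>CCC(=O)/[CH:4]=[CH:8]/[CH2:7][CH2:2][C:1](N(C)C)=[O:6]`

The forecaster reasoned that the dimethylamino group on C1, a strong donor, should push electron density toward O6. It thought the breaking O6-C4 bond would then lengthen more willingly. That should give a looser transition state and a barrier lower than that of the unsubstituted parent. The forecaster judged that the ketone on C4 would give no help to a positive build-up at that carbon. It reasoned that the conjugated enone on the product side should make the step clearly exothermic, so the transition state should not be late. The forecaster expected the two developing pi systems to eclipse in the boat arrangement, which should add energy relative to the chair. It expected the amino group to bring the barrier down and the boat to bring it back up. The forecaster guessed a long forming C2-C7 bond and a moderately stretched O6-C4 bond. It concluded that the transition state should be roughly midway in bond reorganization.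

Before any number goes up, we read the drawing once more. On the left, C1 carries the dimethylamino group and the methylene end C2, and O6 links C1 to C4. C4 carries the ketone and the vinyl group, whose methylene end is C7. Walking along C2, C1, O6, C4, C8 and C7, we count six atoms in a row, and the two ends of that row are the atoms that meet. C2-C7 forms and O6-C4 breaks. C1-O6 rises to a double bond and C2-C1 drops to a single bond, so the right-hand side carries a dimethylamide group. C4-C8 rises to a double bond and C8-C7 drops to a single bond, so the ketone on the right stands next to the new double bond.

As drawn, from left to right, this step is a Claisen-type [3,3]-sigmatropic rearrangement of an allyl vinyl or allyl aryl ether, sulfide or amine.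

Now we want heights, and we fix our terms before writing any of them down: the setting, unless another is named: electronic energy, B3LYP-D3(BJ)/def2-TZVP//B3LYP-D3(BJ)/def2-SVP, the gas phase, with a barrier measured from the reactant at its lowest located minimum. What does a surrounding continuum do to the climb? At B3LYP-D3(BJ)/def2-SVP, in electronic energy, the SMD (solvation model based on density) continuum model of acetonitrile in place of the gas phase moves the barrier, counted from the reactant at its lowest located minimum, by 0.3 kcal/mol: the two values count as about the same. At B3LYP-D3(BJ)/def2-SVP, in electronic energy, the SMD (solvation model based on density) continuum model of toluene in place of the gas phase moves the barrier, counted from the reactant at its lowest located minimum, by 0.5 kcal/mol: the two values count as about the same. Next we change the functional and basis set while keeping the geometries in place. One set of structures, the saddle point and the minima on both sides as optimised at B3LYP-D3(BJ)/def2-SVP, gives a barrier in electronic energy above the reactant at its lowest located minimum in the gas phase of 18.4 kcal/mol at B3LYP-D3(BJ)/def2-SVP, 28.0 kcal/mol at M06-2X/def2-TZVP, 22.1 kcal/mol at PBE0-D3(BJ)/def2-SVP, 22.1 kcal/mol at PBE0-D3(BJ)/def2-TZVP and 18.2 kcal/mol at B3LYP-D3(BJ)/def2-TZVP. The blind forecast of 26.0 kcal/mol for the barrier in electronic energy above the reactant at its lowest located minimum at B3LYP-D3(BJ)/def2-TZVP//B3LYP-D3(BJ)/def2-SVP in the gas phase lies 7.8 kcal/mol over the calculated value.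

For the step as a whole, the calculation places a reaction energy of -36.2 kcal/mol at B3LYP-D3(BJ)/def2-TZVP//B3LYP-D3(BJ)/def2-SVP in the gas phase, in electronic energy, between the reactant and the product, each at its lowest located minimum. Between the two ends, the path runs in one stage.

So we turn to the saddle point itself and take the new bond. On the product side the finished bond stands as C2-C7 at 1.55 Å at the product end of the path, and the optimised saddle point has C2-C7 at 2.67 Å at the transition state. The forecast of 2.35 Å for C2-C7 is 0.32 Å shorter than the calculated value.

The bond that breaks comes next on the board. The path opens with O6-C4 at 1.46 Å at the reactant end of the path, and the saddle point has O6-C4 at 1.90 Å at the transition state. The forecast of 2.05 Å for O6-C4 is 0.15 Å longer than the calculated value and counts as a hit.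

Lengths alone leave us wanting a measure of how far each bond has come, and for that we need one more convention: bond orders are Wiberg bond orders in the IAO basis and charges are IAO charges, at B3LYP-D3(BJ)/def2-SVP. At the saddle point the two central bonds carry a C2-C7 bond order of 0.21 at the transition state and an O6-C4 bond order of 0.45. Around the ring we read a C1-O6 bond order of 1.24, a C4-C8 bond order of 1.27 and a C2-C1 bond order of 1.46. Beside them stands a C8-C7 bond order of 1.65.

Now we set each central bond against its own two ends. C2-C7 stands at 21% of its change in bond order, and O6-C4 stands at 49% of its change in bond order. As for the sequence, along the path C2-C7 lags behind O6-C4. The two forming and breaking bonds have made 35% of their change in bond order on average at the transition state. The blind forecast that the transition state would be central does not hold: the saddle point is early.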